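`COc1ccc(/[C:6]([CH3:2])=[CH:7]/[CH:4]=[O:9])cc1>>COc1ccc([C:6](=[CH2:2])/[CH:7]=[CH:4]\[OH:9])cc1`

`CC/[C:6]([CH3:2])=[CH:7]/[CH:4]=[O:9]>>CC[C:6](=[CH2:2])/[CH:7]=[CH:4]\[OH:9]`

Read from left to right, both reactions drawn here are of one class: each is a [1,5] sigmatropic shift of hydrogen from a methyl group, cis to the carbonyl group, to the oxygen of an enone or enal, giving a dienol.

The single change between the two structures is the group on C6: a 4-methoxyphenyl group in the 4-methoxyphenyl member, an ethyl group in the ethyl member. Everything else in the two reactants is the same. Each is an enal in which the aldehyde carbon C4 bears the oxygen O9 and is joined to C7, and C7 is double-bonded to C6. Besides the varied group, C6 carries the methyl carbon C2. In both reactions the H2-C2 bond breaks and the H2-O9 bond forms, which carries H2 from C2 to O9. Along the chain, C2-C6 rises to a double bond, C6-C7 drops to a single bond, C7-C4 rises to a double bond and C4-O9 drops to a single bond. The varied group is attached directly to C6. As drawn, C6 neither gains nor loses a bond to any atom, and it stands next to C2, the atom that loses H2. Each product is a dienol, with a methylene end at C2, the varied group still on C6, and a hydroxyl group at C4 made up of O9 and H2.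

Two barriers that lie 1.0 kcal/mol or less apart count as too close to call; either member's barrier starts from the reactant at its lowest located minimum; the level B3LYP-D3(BJ)/def2-SVP and the gas phase hold for every barrier here; no structure is optimised anew for the other kind of energy: geometries and harmonic frequencies are those of B3LYP-D3(BJ)/def2-SVP; to get the zero-point-corrected energy, the harmonic vibrations' zero-point energy is added to the electronic energy.

The 4-methoxyphenyl member comes to a barrier of 26.2 kcal/mol in electronic energy, the ethyl member to one of 27.8 kcal/mol; between the two lies a gap of 1.6 kcal/mol, the 4-methoxyphenyl member being the lower.

The barriers in the zero-point-corrected energy are 23.6 kcal/mol for the 4-methoxyphenyl member and 25.3 kcal/mol for the ethyl member: the two lie 1.7 kcal/mol apart, and the 4-methoxyphenyl member has the lower barrier.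

The change from electronic energy to the zero-point-corrected energy moves the 4-methoxyphenyl member's barrier by -2.6 kcal/mol and the ethyl member's by -2.5 kcal/mol: the gap (the ethyl member's barrier less the 4-methoxyphenyl member's) goes from +1.6 kcal/mol to +1.7 kcal/mol and so moves by 0.1 kcal/mol.

Across 75 counted pairs of 67 reactions in this class, the median size of a barrier's move is 2.6 kcal/mol, that of a gap's move 0.1 kcal/mol; 0.1 kcal/mol or less holds for eight of ten gaps; the order that is called in electronic energy, in 28 pairs, stands in the zero-point-corrected energy in 27, is turned round in none and is too close to call in 1; the count holds this pair too.

Should a further pair of this class come up, the gap in the zero-point-corrected energy is estimated as the gap in electronic energy, plus or minus 0.1 kcal/mol in eight cases of ten; the barriers themselves move at least twice as far: 2.6 kcal/mol in the median against 0.1 kcal/mol; these numbers leave aside how near the harmonic treatment comes to the truth.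

Here the gap moves by 0.1 kcal/mol and so lies within the 0.1 kcal/mol that eight of ten keep; and the order stands: the lower barrier is the 4-methoxyphenyl member's in electronic energy and in the zero-point-corrected energy.

How often such an estimate holds was counted on some computed cases of the class; for further cases it may hold less often.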